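Two bonds are at stake here, one to make and one to break, and we write them into the step on the board: `c1coc(-[c:7]2[cH:2][cH:11][c:10]([O:8][CH2:5][CH:1]=[CH2:3])[cH:9][cH:4]2)c1>>c1coc([C:7]2=[CH:2][C@@H:11]([CH2:3][CH:1]=[CH2:5])[C:10](=[O:8])[CH:9]=[CH:4]2)c1`. C11-C3 is the new bond, and O8-C5 is lost. The allyl chain lets go of O8 at C5 and takes hold of the ring carbon C11 through its other end, C3. In the drawn product, C10-O8 rises to a double bond, C5-C1 rises to a double bond, and C1-C3 drops to a single bond. Inside the six-membered carbon ring, C11-C10 and C11-C2 each drop to a single bond, while C2-C7 and C4-C9 each rise to a double bond. C11 keeps its hydrogen and takes on the allyl chain. The five-membered ring on C7 is drawn alike on both sides.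

The step drawn here, read from left to right, is a Claisen-type [3,3]-sigmatropic rearrangement of an allyl vinyl or allyl aryl ether, sulfide or amine.

We locate the saddle point and the minima on both sides at B3LYP-D3(BJ)/def2-SVP, and every other level here is a single point on those geometries. At the saddle point, six of the labelled atoms form a ring, in a chair, and a bond that changes lies outside that ring. How high does the saddle point lie at the geometry's own level? What does each of the other levels give? How far from the geometry's own barrier does each of them land? And what reaction energy comes with each level?

We fix our convention now: unless something else is named, barriers are counted from the reactant at its lowest located minimum and given in electronic energy, in the gas phase, at B3LYP-D3(BJ)/def2-SVP. The level that found the geometry gives a barrier of 34.1 kcal/mol above the reactant at its lowest located minimum, in electronic energy at B3LYP-D3(BJ)/def2-SVP in the gas phase. We now change only the basis set, and the calculation reaches a barrier of 32.1 kcal/mol above the reactant at its lowest located minimum, in electronic energy at B3LYP-D3(BJ)/6-31G(d)//B3LYP-D3(BJ)/def2-SVP in the gas phase. Next we take a level with a different functional and a different basis set, which brings a barrier of 35.5 kcal/mol above the reactant at its lowest located minimum, in electronic energy at PBE0-D3(BJ)/def2-TZVP//B3LYP-D3(BJ)/def2-SVP in the gas phase. The remaining level keeps the basis set of the geometry's own level and changes the functional, and there we read a barrier of 42.3 kcal/mol above the reactant at its lowest located minimum, in electronic energy at ωB97X-D/def2-SVP//B3LYP-D3(BJ)/def2-SVP in the gas phase.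

Now we look at the two ends of the step, starting again from the geometry's own level. Here the step carries a 10.8 kcal/mol reaction energy between the reactant and the product, each at its lowest located minimum, in electronic energy at B3LYP-D3(BJ)/def2-SVP in the gas phase. The change of basis set comes with a 10.0 kcal/mol reaction energy between the reactant and the product, each at its lowest located minimum, in electronic energy at B3LYP-D3(BJ)/6-31G(d)//B3LYP-D3(BJ)/def2-SVP in the gas phase. The next level on the board has a 9.8 kcal/mol reaction energy between the reactant and the product, each at its lowest located minimum, in electronic energy at PBE0-D3(BJ)/def2-TZVP//B3LYP-D3(BJ)/def2-SVP in the gas phase. The remaining level gives a 9.6 kcal/mol reaction energy between the reactant and the product, each at its lowest located minimum, in electronic energy at ωB97X-D/def2-SVP//B3LYP-D3(BJ)/def2-SVP in the gas phase.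

We return to the barriers and set each level against the geometry's own, in the order we have been using. We begin with the change of basis set alone. With B3LYP-D3(BJ)/def2-SVP as the reference, B3LYP-D3(BJ)/6-31G(d)//B3LYP-D3(BJ)/def2-SVP gives a barrier, counted from the reactant at its lowest located minimum, that is 2.0 kcal/mol lower, in electronic energy in the gas phase. The level that differs in both functional and basis set is next on the board. With B3LYP-D3(BJ)/def2-SVP as the reference, PBE0-D3(BJ)/def2-TZVP//B3LYP-D3(BJ)/def2-SVP gives a barrier, counted from the reactant at its lowest located minimum, that is 1.4 kcal/mol higher, in electronic energy in the gas phase. That leaves the level sharing the basis set of the geometry's own level. With B3LYP-D3(BJ)/def2-SVP as the reference, ωB97X-D/def2-SVP//B3LYP-D3(BJ)/def2-SVP gives a barrier, counted from the reactant at its lowest located minimum, that is 8.2 kcal/mol higher, in electronic energy in the gas phase.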